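`C[N:2]([C:4](c1ccco1)=[O:3])[Si:9](C)(C)C>>C/[N:2]=[C:4](\c1ccco1)[O:3][Si:9](C)(C)C`

`C[N:2]([CH:4]=[O:3])[Si:9](C)(C)C>>C/[N:2]=[CH:4]/[O:3][Si:9](C)(C)C`

The two reactions drawn here belong to one class: read from left to right, each is a 1,3-shift of a silyl group from nitrogen to oxygen.

The single change between the two structures stands on C4: the 2-furyl member carries a 2-furyl ring there, and the hydrogen member carries a hydrogen atom. The rest of the two molecules is drawn alike. Each reactant is an amide in which C4 is the carbonyl carbon, double-bonded to O3 and single-bonded to N2. N2 bears a methyl group and a trimethylsilyl group, whose silicon atom is Si9. The furan ring of the 2-furyl member has five ring atoms, four carbons and one oxygen, and it is joined to C4 through the ring carbon next to that oxygen. In both reactions a new bond Si9-O3 forms and Si9-N2 breaks. In the same step N2-C4 rises to a double bond and C4-O3 drops to a single bond. The changed group is attached directly to C4, the atom that links N2 and O3. C4 keeps its three neighbours, and it neither forms nor breaks a bond to any atom. Each product is a silyl imidate: N2 is an imine nitrogen that bears the methyl group, and O3 bears the trimethylsilyl group.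

Electronic energy and the level B3LYP-D3(BJ)/def2-SVP hold for every barrier here; for either member a barrier is the height above the reactant at its lowest located minimum; two barriers that lie 1.0 kcal/mol or less apart count as too close to call; the energies in both media rest on the geometries optimised in the gas phase. In the gas phase the barrier is 16.4 kcal/mol for the 2-furyl member and 21.4 kcal/mol for the hydrogen member, a gap of 5.0 kcal/mol with the 2-furyl member as the lower. In a conductor-like polarizable continuum model of acetonitrile the calculation gives 17.2 kcal/mol for the 2-furyl member and 22.6 kcal/mol for the hydrogen member; the 2-furyl member's is the lower by 5.4 kcal/mol. The change from the gas phase to the conductor-like model of acetonitrile moves the 2-furyl member's barrier by +0.8 kcal/mol and the hydrogen member's by +1.2 kcal/mol; the gap between the two, counted as the hydrogen member's barrier less the 2-furyl member's, changes from +5.0 kcal/mol to +5.4 kcal/mol, by 0.4 kcal/mol. For the 244 pairs counted in this class, which 171 reactions make up, a barrier's move has a median size of 0.8 kcal/mol, a gap's move one of 0.2 kcal/mol, and eight of ten gaps move by no more than 0.5 kcal/mol; counted over the 162 pairs whose gap is called in the gas phase: the same order in the conductor-like model of acetonitrile in 152, the other order in none, too close to call in 10; the count holds this pair too. With a further pair of the class in view, the gap in the gas phase stands for the gap in the conductor-like model of acetonitrile, give or take 0.5 kcal/mol in eight cases of ten; a barrier by itself moves by 0.8 kcal/mol in the median, at least twice as far as a gap (0.2 kcal/mol); the 0.5 kcal/mol comes from the spread of the gaps' moves and holds nothing of the error of the continuum model. This pair's own move of the gap, 0.4 kcal/mol, lies within the 0.5 kcal/mol of eight in ten; the 2-furyl member has the lower barrier in the gas phase and in the conductor-like model of acetonitrile alike: the order holds.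

How often such an estimate holds was counted on some computed cases of the class; for further cases it may hold less often.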